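`CC(C)(C)[C@@H:5]1[CH:6]=[CH:3][CH2:8][S:4]1(=O)=O`

Notes to self on one swap: the group on C5. The tert-butyl member has a tert-butyl group there, `CC(C)(C)[C@@H:5]1[CH:6]=[CH:3][CH2:8][S:4]1(=O)=O`; the 3-cyanophenyl member has a 3-cyanophenyl group there, `N#Cc1cccc([C@@H]2C=CCS2(=O)=O)c1`. The rest of the two structures is identical.

Each reactant is a five-membered ring of four carbons and one sulfur, and the sulfur carries two oxygens. Reading the reaction off the drawing: C5-S4 breaks, C8-S4 breaks, and sulfur dioxide, `O=S=O`, leaves. The carbon chain left behind reshuffles its double bonds: C5-C6 rises to a double bond, C3-C8 rises to a double bond, and C6-C3 drops to a single bond. The products on the carbon side are the dienes `C=C/C=C/C(C)(C)C` and `C=C/C=C/c1cccc(C#N)c1`.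

Where does the change sit? The varied group is attached directly to C5, a reacting atom that loses its bond to S4. C8, the other carbon on S4, carries hydrogens alone. In the tert-butyl member the atom joined to C5 is a carbon bearing three methyl groups; in the 3-cyanophenyl member it is a carbon of a benzene ring, with the cyano group in the meta position.

Open points to settle. Does swapping the group on C5 move the barrier, and by how much? At the transition state, how far has C5-S4 come, and how far C8-S4? How evenly do the two bonds go? Where does the step end?

Barrier now. Barriers are counted from the reactant at its lowest located minimum; unless something else is named they are given in electronic energy, in the gas phase, at ωB97M-V/def2-TZVP//B3LYP-D3(BJ)/def2-SVP. In the calculation, from the tert-butyl member to the 3-cyanophenyl member the barrier in electronic energy above the reactant at its lowest located minimum at ωB97M-V/def2-TZVP//B3LYP-D3(BJ)/def2-SVP in the gas phase goes down by 1.2 kcal/mol, from 31.0 kcal/mol to 29.8 kcal/mol.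

On to the transition states, one member at a time. By bond order is meant the Wiberg bond order in the IAO basis, at B3LYP-D3(BJ)/def2-SVP. The bond to ask about is C5-S4, on the carbon with the varied group, and then C8-S4, on the carbon with hydrogens. Taking the tert-butyl member on its own, at the transition state of the tert-butyl member, C5-S4 and C8-S4 are about equally far along. Setting the pair side by side, the two members are about the same in the mean share of their change in bond order that the two breaking bonds have made, the share of its change in bond order that C5-S4 has made and the share of its change in bond order that C8-S4 has made, all at the transition state.

What about the evenness of the two breaking bonds? The synchronicity at the transition state of the tert-butyl member, 0.96, is larger than that at the transition state of the 3-cyanophenyl member, 0.89.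

And the place of the saddle point along the path? The transition state is central in both members.

Next, the end of the step, with the diene and sulfur dioxide apart from each other. The reaction energy in electronic energy between the separate, relaxed molecules of the two sides at ωB97M-V/def2-TZVP//B3LYP-D3(BJ)/def2-SVP in the gas phase for the 3-cyanophenyl member, 13.3 kcal/mol, is lower than that for the tert-butyl member, 16.0 kcal/mol.

Back to the barrier for a final entry in these notes: the barrier in electronic energy above the reactant at its lowest located minimum at B3LYP-D3(BJ)/def2-SVP in the gas phase for the tert-butyl member, 18.3 kcal/mol, is higher than that for the 3-cyanophenyl member, 16.2 kcal/mol.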